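The amine `C[CH2:5][CH:2](C)[NH2:9]` holds its amino nitrogen N9 on C2, and C2 also bears a methyl group, a hydrogen and the ethyl group whose methylene carbon is C5. One of the two hydrogens on N9 is called H9 here. The partner `[H]/[N:6]=[N:8]/[C:11](C)=[N:7]/[H]` is an open chain that runs N6, N8, C11, N7, with a methyl group on C11 and one hydrogen on each of the end nitrogens N6 and N7. N6 is doubly bonded to N8, N8 singly to C11, and C11 doubly to N7. The whole change is drawn as `[H]/[N:6]=[N:8]/[C:11](C)=[N:7]/[H].C[CH2:5][CH:2](C)[NH2:9]>>[H]/[N:9]=[CH:2]/C.C/[C:11](=[N:8]/[NH:6][CH2:5]C)[NH2:7]`.

The two sides of the drawing fix what has to happen. The ethyl carbon C5 sits on C2 at the start and on N6 at the finish, and H9 sits on N9 at the start and on N7 at the finish. Two bonds form, H9-N7 and C5-N6, and two break, N9-H9 and C2-C5. In the same step C2-N9 rises to a double bond, C11-N8 rises to a double bond, N8-N6 drops to a single bond and C11-N7 drops to a single bond. The reacting atoms H9, N7, C11, N8, N6, C5, C2 and N9 form a ring of eight atoms at the transition state. One product is `[H]/[N:9]=[CH:2]/C`, which keeps N9 and C2, and the other is `C[CH2:5][NH:6]/[N:8]=[C:11](/C)[NH2:7]`, which holds the chain of the partner with the ethyl group now on N6. For the path below, the bond orders are of Wiberg's kind, in the IAO basis.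

From these structures one would expect hydrogen transfer between the two nitrogens to be cheap. The forecaster reasoned that protonation at N7 would push electron density through C11 and N8 onto N6 (a mistake, since it draws density away from N6), and that this would make N6 ready to bond to C5. On that reasoning the hydrogen should move substantially at the outset, so H9-N7 would change before C5-N6. The forecaster judged the alkyl migration to be the bottleneck, since a saturated carbon-carbon bond would have to stretch while the ethyl carbon bridged C2 and N6. The forecaster thought that neither the methyl group on C2 nor the lone pair on N9 would rescue an alkyl transfer. The transition state should then lie late, with C2-C5 largely broken and C5-N6 still long. The path should run in two stages: the proton transfer would be nearly done at the saddle, and the alkyl shift would complete beyond it.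

Four bonds are worth following from here on. N9-H9 and H9-N7 carry the hydrogen, while C2-C5 and C5-N6 carry the ethyl carbon. Energies are given in electronic energy at B3LYP-D3(BJ)/def2-SVP in the gas phase, unless something else is named, and a barrier is counted from the complex of the two partners. What do these four bonds look like on the way up? At 25% of the stretch of the path in which the bonds change the electronic energy at B3LYP-D3(BJ)/def2-SVP in the gas phase is 53.2 kcal/mol above the complex of the two partners, with H9-N7 at 1.75 Å (bond order 0.12), C5-N6 at 2.43 Å (0.12), N9-H9 at 1.04 Å (0.79), C2-C5 at 2.15 Å (0.61).

Where does the transition state lie? The transition state lies at 49% of the stretch of the path in which the bonds change. The blind forecast that the transition state would be late does not hold: judged by how far the bond changes have come, the transition state is central. The saddle point carries a barrier in electronic energy above the complex of the two partners at B3LYP-D3(BJ)/def2-SVP in the gas phase that comes to 63.8 kcal/mol. Beside it stands a barrier in electronic energy above the complex of the two partners at ωB97M-V/def2-TZVP//B3LYP-D3(BJ)/def2-SVP in the gas phase that comes to 76.8 kcal/mol. For the height of the saddle, the blind forecast of 62.0 kcal/mol for the barrier in electronic energy above the complex of the two partners at B3LYP-D3(BJ)/def2-SVP in the gas phase was 1.8 kcal/mol too low, which counts as a hit.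

What do the four bonds look like at the top of the climb? At 50% of the stretch of the path in which the bonds change the electronic energy at B3LYP-D3(BJ)/def2-SVP in the gas phase is 63.8 kcal/mol above the complex of the two partners, with H9-N7 at 1.59 Å (bond order 0.23), C5-N6 at 2.19 Å (0.47), N9-H9 at 1.09 Å (0.67), C2-C5 at 2.48 Å (0.21). The proton transfer, forecast to be nearly done at the saddle, is less advanced than that: H9 is still bonded mainly to N9. The point at 50% of that stretch is not the path's end: its energy stands 82.4 kcal/mol above the minimum at the product end of the path. The calculation gives a reaction energy in electronic energy between the minima at the two ends of the path at B3LYP-D3(BJ)/def2-SVP in the gas phase that comes to -18.6 kcal/mol.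

Do the bonds change together or one after the other? Along the path N9-H9 and H9-N7 change together. Along the path C5-N6 lags behind C2-C5, and C2-C5 reaches half of its change at 32% of the stretch of the path in which the bonds change. The blind forecast that the path would run in two stages does not hold: along the path the bonds change in one stage. For the sequence of the two new bonds, the forecast that H9-N7 would change before C5-N6 along the path is one that the numbers lean against: they put C5-N6 ahead at the top of the climb, though not by enough on every measure for a firm call.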